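Which number should I quote as the barrier of this step, when one saddle point can carry so many?

Start with what is drawn: `CC(=O)/[CH:6]=[N+:7](\C)[CH2-:8].CO/[CH:1]=[CH:9]/C>>CO[C@@H:1]1[C@H:6](C(C)=O)[N:7](C)[CH2:8][C@H:9]1C`. On the left, C6 carries the acetyl group and stands next to N7, which carries a methyl group and the formal positive charge. C8 is a methylene end with the formal negative charge. In the alkene, C1 carries the methoxy group and C9 carries a methyl group. C6-C1 and C8-C9 are the new bonds. The product has a five-membered ring containing one nitrogen.

As drawn, from left to right, this step is a 1,3-dipolar cycloaddition of an azomethine ylide to an alkene.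

Here is how a blind forecaster would read these structures. The forecaster reasoned that the acetyl group would lower the frontier orbital energy of the ylide and raise the barrier. It reasoned that the electron-rich alkene would partly compensate. It also reasoned that two pi bonds would become two carbon-carbon sigma bonds, so the step should be strongly downhill. It expected the lost delocalization into the acetyl group to trim that exothermicity.

Now we fix our terms: the setting, unless another is named: electronic energy, ωB97M-V/def2-TZVP//B3LYP-D3(BJ)/def2-SVP, the gas phase, with a barrier measured from the separated molecules. On that footing the calculation gives a 7.3 kcal/mol barrier at ωB97M-V/def2-TZVP//B3LYP-D3(BJ)/def2-SVP in the gas phase, in electronic energy, above the separated molecules. As for the height of this climb, the blind forecast of 13.0 kcal/mol for the barrier in electronic energy above the separated molecules at ωB97M-V/def2-TZVP//B3LYP-D3(BJ)/def2-SVP in the gas phase turned out 5.7 kcal/mol too high.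

Now go through the kinds of energy, one at a time. Next comes an 8.4 kcal/mol barrier at ωB97M-V/def2-TZVP//B3LYP-D3(BJ)/def2-SVP in the gas phase, in electronic energy with zero-point energy, above the separated molecules. Enthalpy brings us to an 8.0 kcal/mol barrier at ωB97M-V/def2-TZVP//B3LYP-D3(BJ)/def2-SVP in the gas phase, in enthalpy, above the separated molecules.

A free energy of activation is the free-energy difference between the transition state and the starting state, at a given temperature and standard state. In those terms the step costs a 20.9 kcal/mol barrier at ωB97M-V/def2-TZVP//B3LYP-D3(BJ)/def2-SVP in the gas phase, in free energy (harmonic, 1 atm), above the separated molecules. With the low modes handled differently, the count stands at a 21.6 kcal/mol barrier at ωB97M-V/def2-TZVP//B3LYP-D3(BJ)/def2-SVP in the gas phase, in free energy (low modes after Grimme, 1 atm), above the separated molecules. A change of standard state brings us to a 19.0 kcal/mol barrier at ωB97M-V/def2-TZVP//B3LYP-D3(BJ)/def2-SVP in the gas phase, in free energy (harmonic, 1 M), above the separated molecules. With the low modes and the standard state changed at once, we reach a 19.7 kcal/mol barrier at ωB97M-V/def2-TZVP//B3LYP-D3(BJ)/def2-SVP in the gas phase, in free energy (low modes after Grimme, 1 M), above the separated molecules.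

Then ask where the count starts. The two partners also form a complex, and that minimum is a zero of its own. Counted from there, the calculation has a 13.5 kcal/mol barrier at ωB97M-V/def2-TZVP//B3LYP-D3(BJ)/def2-SVP in the gas phase, in electronic energy, above the complex of the two partners. The same zero carries a 15.8 kcal/mol barrier at ωB97M-V/def2-TZVP//B3LYP-D3(BJ)/def2-SVP in the gas phase, in free energy (harmonic, 1 M), above the complex of the two partners.

Where does the step lead? The path has a -43.6 kcal/mol reaction energy at ωB97M-V/def2-TZVP//B3LYP-D3(BJ)/def2-SVP in the gas phase, in electronic energy, between the minima at the two ends of the path. The geometry method shows a -33.4 kcal/mol reaction energy at B3LYP-D3(BJ)/def2-SVP in the gas phase, in electronic energy, between the minima at the two ends of the path. The two sides have a -57.8 kcal/mol reaction energy at ωB97M-V/def2-TZVP//B3LYP-D3(BJ)/def2-SVP in the gas phase, in electronic energy, between the separate, relaxed molecules of the two sides. The blind forecast of -41.0 kcal/mol for the reaction energy in electronic energy between the separate, relaxed molecules of the two sides at ωB97M-V/def2-TZVP//B3LYP-D3(BJ)/def2-SVP in the gas phase turned out 16.8 kcal/mol too high.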